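Student: When someone quotes the barrier of this step, which number do they mean?

Tutor: Begin with the bonds that have to be made and broken, read off `CC[C:1](=[O:3])/[C:7](Cl)=[C:6](/C)[O:8][C:2](C)=O>>CC/[C:1]([O:3][C:2](C)=O)=[C:7](\Cl)[C:6](C)=[O:8]`: O3-C2 forms and O8-C2 breaks. The carbonyl carbon C2 of the acetyl group leaves O8 and ends up on O3. The atoms between those two oxygens rearrange in the same step: C1-C7 rises to a double bond, C6-O8 rises to a double bond, O3-C1 drops to a single bond and C7-C6 drops to a single bond. As drawn, from left to right, this step is a 1,5-shift of an acyl group between the two oxygens of an enol ester of a 1,3-dicarbonyl compound.

Between the two ends lies a saddle point. How high is it? Does its height depend on the kind of energy we quote? And from which minimum do we count?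

Let us fix a convention before any number. Barriers are counted from the reactant at its lowest located minimum; unless something else is named they are given in electronic energy, in the gas phase, at ωB97M-V/def2-TZVP//B3LYP-D3(BJ)/def2-SVP. On that convention the calculation gives the step a barrier in electronic energy above the reactant at its lowest located minimum at ωB97M-V/def2-TZVP//B3LYP-D3(BJ)/def2-SVP in the gas phase that comes to 14.8 kcal/mol.

Now take the kinds of energy one at a time. Zero-point energy is the first term, and with it the step shows a barrier in electronic energy with zero-point energy above the reactant at its lowest located minimum at ωB97M-V/def2-TZVP//B3LYP-D3(BJ)/def2-SVP in the gas phase that comes to 14.7 kcal/mol. The next kind is enthalpy, for which the calculation places a barrier in enthalpy above the reactant at its lowest located minimum at ωB97M-V/def2-TZVP//B3LYP-D3(BJ)/def2-SVP in the gas phase that comes to 14.0 kcal/mol. Harmonic free energy comes next, with a barrier in free energy (harmonic, 1 atm) above the reactant at its lowest located minimum at ωB97M-V/def2-TZVP//B3LYP-D3(BJ)/def2-SVP in the gas phase that comes to 16.3 kcal/mol.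

The vibrations can also be treated differently. The treatment of low modes after Grimme places each vibration's entropy between that of a harmonic oscillator and that of a free rotor, the softer the vibration the closer to the rotor, while zero-point energy and enthalpy stay harmonic. Treated that way, the step has a barrier in free energy (low modes after Grimme, 1 atm) above the reactant at its lowest located minimum at ωB97M-V/def2-TZVP//B3LYP-D3(BJ)/def2-SVP in the gas phase that comes to 15.7 kcal/mol.

The standard state is the remaining choice among the kinds of energy. For the harmonic treatment, changing it leads to a barrier in free energy (harmonic, 1 M) above the reactant at its lowest located minimum at ωB97M-V/def2-TZVP//B3LYP-D3(BJ)/def2-SVP in the gas phase that comes to 16.3 kcal/mol. For the low modes after Grimme, it leads to a barrier in free energy (low modes after Grimme, 1 M) above the reactant at its lowest located minimum at ωB97M-V/def2-TZVP//B3LYP-D3(BJ)/def2-SVP in the gas phase that comes to 15.7 kcal/mol.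

From where else can the count begin? Returning to electronic energy, the calculation gives the step a barrier in electronic energy above the minimum at the reactant end of the path at ωB97M-V/def2-TZVP//B3LYP-D3(BJ)/def2-SVP in the gas phase that comes to 13.5 kcal/mol.

Where does the step lead? The step has a reaction energy of -1.0 kcal/mol in electronic energy between the minima at the two ends of the path at ωB97M-V/def2-TZVP//B3LYP-D3(BJ)/def2-SVP in the gas phase. The calculation finds a reaction energy of -1.1 kcal/mol in electronic energy between the minima at the two ends of the path at B3LYP-D3(BJ)/def2-SVP in the gas phase.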